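`C[N:9](C)[C:2](=O)C[N:8]=[C:3](N)N`

We begin at the board with the ring of four atoms in which the bonds change: N9, C2, N8 and C3. Drawn out with those labels, the reaction is `C[N:9](C)[C:2](=O)C[N:8]=[C:3](N)N>>C[N:9](C)[C:3](N)(N)[N:8]1C[C:2]1=O`.

Let us read the left side. C2 is the carbonyl carbon of a dimethylamide group, and N9 is the amide nitrogen with its two methyl groups. A methylene group joins C2 to N8, and N8 is double-bonded to C3, which also bears two amino groups.

Now the right side. N9 stands on C3, so C3 carries four nitrogens, each by a single bond. C2 has kept its oxygen and its methylene group, and it is bonded to N8. The product holds a three-membered ring, made of a nitrogen, a methylene carbon and a carbonyl carbon.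

Reading the two sides against each other, we count two bonds that form, N9-C3 and C2-N8. One breaks, N9-C2. C3-N8 drops to a single bond. The dimethylamino group passes from one carbon to the other, and N8 takes its place on C2.

That leaves us with what the drawings cannot tell us. Where along the path does the transition state lie? How high does it stand? Do N9-C2 and C2-N8 change together, or one after the other?

To follow the path, we need our terms. Unless something else is named, an energy here is an electronic energy at B3LYP-D3(BJ)/def2-SVP in the gas phase, and a barrier is counted from the minimum at the reactant end of the path. By bond order is meant the Wiberg bond order in the IAO basis, by charge the IAO charge.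

Our eyes go to three contacts in the ring: N9 to C3, C2 to N8, and N9 to C2. At 1% of the stretch of the path in which the bonds change the electronic energy at B3LYP-D3(BJ)/def2-SVP in the gas phase is 26.6 kcal/mol above the minimum at the reactant end of the path, with N9-C3 at 2.55 Å (bond order 0.02), C2-N8 at 2.25 Å (0.05), N9-C2 at 1.41 Å (1.07).

From here we move along the path to the saddle point. The transition state comes at 65% of the stretch of the path in which the bonds change, and judged by how far the bond changes have come, the transition state is late. How high is that saddle point? The climb to it comes out as a 71.1 kcal/mol barrier in electronic energy above the minimum at the reactant end of the path at B3LYP-D3(BJ)/def2-SVP in the gas phase. Beside that figure we set a 66.5 kcal/mol barrier in electronic energy above the minimum at the reactant end of the path at ωB97M-V/def2-TZVP//B3LYP-D3(BJ)/def2-SVP in the gas phase.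

The two bonds at C2 are the next thing to look at, the one that breaks and the one that forms. Along the path N9-C2 and C2-N8 change together, and at the transition state, N9-C2 and C2-N8 are about equally far along. Their progress along the stretch gives the same two bonds in figures: N9-C2 reaches half of its change at 58% of the stretch of the path in which the bonds change, and C2-N8 reaches half of its change at 59% of that stretch.

Now we return to our three contacts in the ring, at the last point of the stretch that we look at. At 99% of the stretch of the path in which the bonds change the electronic energy at B3LYP-D3(BJ)/def2-SVP in the gas phase is 60.1 kcal/mol above the minimum at the reactant end of the path, with N9-C3 at 1.47 Å (bond order 0.96), C2-N8 at 1.39 Å (1.03), N9-C2 at 2.46 Å (0.02). The point at 99% of that stretch is not the path's end: its energy stands 12.7 kcal/mol above the minimum at the product end of the path. For the step as a whole, the calculation gives a reaction energy in electronic energy between the minima at the two ends of the path at B3LYP-D3(BJ)/def2-SVP in the gas phase that comes to 47.4 kcal/mol.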